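`Cl[C:1]1=[CH:4][CH:7]=[CH:3]C1.FC(F)[CH:5]=[O:9]`

What does the group on C1 of the cyclopentadiene, chloro or methyl, do to the barrier of its cycloaddition to difluoroacetaldehyde and to the transition state? The chloro member is drawn as `Cl[C:1]1=[CH:4][CH:7]=[CH:3]C1.FC(F)[CH:5]=[O:9]>>FC(F)[C@H:5]1[C@@:1]2(Cl)C[C@H:3]([CH:7]=[CH:4]2)[O:9]1`, and the methyl member has the diene `C[C:1]1=[CH:4][CH:7]=[CH:3]C1` in its place. The varied group sits directly on C1, an atom that gains a bond. Its partner at that bond is C5, the carbonyl carbon, which carries the difluoromethyl group. C1-C5 forms at this end of the diene, and C3-O9 forms at the other end. C5-O9 drops to a single bond, C1-C4 and C7-C3 drop to single bonds, and C4-C7 rises to a double bond.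

The forecaster reasoned that the difluoromethyl group would make the aldehyde electron poor and that the diene would supply electron density. It reasoned that C1 would develop partial positive character as its new bond to C5 formed. A methyl group should stabilize that character by donating electron density. A chlorine atom should destabilize it by pulling electron density away. The forecaster concluded that the chloro diene would have the higher barrier, and it guessed a figure for the gap.

Unless the sentence names something else, read every energy as electronic energy at ωB97M-V/def2-TZVP on geometries from B3LYP-D3(BJ)/def2-SVP in the gas phase and every barrier as measured from the separated molecules. The members are compared by their exo transition states, and the endo ones are left out. On the direction of the effect, the blind forecast that the methyl member would have the lower barrier holds: the barrier in electronic energy above the separated molecules at ωB97M-V/def2-TZVP//B3LYP-D3(BJ)/def2-SVP in the gas phase for the methyl member, 16.2 kcal/mol, is lower than that for the chloro member, 18.6 kcal/mol. The blind forecast of 2.0 kcal/mol for the gap by which the methyl member would lie below the other, both barriers taken in electronic energy above the separated molecules at ωB97M-V/def2-TZVP//B3LYP-D3(BJ)/def2-SVP in the gas phase, came out 0.4 kcal/mol too small, which counts as a hit. Stated from one member to the other, the barrier in electronic energy above the separated molecules at ωB97M-V/def2-TZVP//B3LYP-D3(BJ)/def2-SVP in the gas phase of the chloro member lies 2.4 kcal/mol above that of the methyl member.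

Now the transition states. The bonds to ask about are C1-C5, at the atom that carries the group, and then C3-O9, at the far end of the diene. By bond order is meant the Wiberg bond order in the IAO basis, at B3LYP-D3(BJ)/def2-SVP. For these two bonds, the two members are about the same in the C1-C5 distance, the C3-O9 distance, the share of its change in bond order that C1-C5 has made and the share of its change in bond order that C3-O9 has made, all at the transition state. Along the path, the transition state is central in both members.

The step ends at the products `FC(F)[C@@H]1O[C@H]2C=C[C@]1(Cl)C2` and `C[C@@]12C=C[C@@H](C1)O[C@H]2C(F)F`, and the reaction energy in electronic energy between the separate, relaxed molecules of the two sides at ωB97M-V/def2-TZVP//B3LYP-D3(BJ)/def2-SVP in the gas phase for the chloro member, -16.7 kcal/mol, is higher than that for the methyl member, -18.1 kcal/mol. For comparison, the barrier in electronic energy above the separated molecules at B3LYP-D3(BJ)/def2-SVP in the gas phase for the chloro member, 12.9 kcal/mol, is higher than that for the methyl member, 10.3 kcal/mol.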